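Study notes, for when I come back to this one. Start at the reactant end of the path, with both partners as drawn: `C/[N:5]=[N+:8](\C)[N-:1]c1ccccc1Cl.Cl[C:2]#[CH:6]>>C[N:5]1[N:8](C)[N:1](c2ccccc2Cl)[CH:6]=[C:2]1Cl`. As drawn, from left to right, this step is a 1,3-dipolar cycloaddition of an azimine to an alkyne.

Read the left partner, `C/[N:5]=[N+:8](\C)[N-:1]c1ccccc1Cl`, along its chain of three nitrogens. N5 carries a methyl group and is double-bonded to N8. N8 carries the second methyl group and the formal plus charge. N1 carries the formal minus charge and is bonded to a benzene ring, which has a chlorine on the carbon next to the point of attachment. The right partner, `[CH:6]#[C:2]Cl`, is an alkyne: C2 bears a chlorine, C6 bears a hydrogen, and the two are triply bonded.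

Now the right side of the arrow. N5-C2 forms and N1-C6 forms, so each end of the nitrogen chain is tied to one alkyne carbon: N5 to the carbon with the chlorine, N1 to the carbon with the hydrogen. The drawn product, `C[N:5]1[C:2](Cl)=[CH:6][N:1](c2ccccc2Cl)[N:8]1C`, holds a five-membered ring made of N5, N8, N1, C6 and C2. In that drawing C2-C6 is a double bond, N5-N8 and N8-N1 are single bonds, and the formal charges are gone. The benzene ring stays on N1, and the methyl groups stay on N5 and N8.

Conventions for everything that comes next: barriers are counted from the complex of the two partners; unless something else is named they are given in electronic energy, in the gas phase, at B3LYP-D3(BJ)/def2-SVP. Also, by bond order is meant the Wiberg bond order in the IAO basis.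

Keep an eye on two pairs of atoms, N5 with C2 and N1 with C6. 2% into the stretch of the path in which the bonds change, the electronic energy at B3LYP-D3(BJ)/def2-SVP in the gas phase stands at 7.2 kcal/mol above the complex of the two partners; N5-C2 is 2.62 Å long (bond order 0.06), N1-C6 is 2.52 Å long (0.07).

Where on the path does the transition state lie? The transition state comes at 44% of the stretch of the path in which the bonds change. Judged by how far the bond changes have come, the transition state is early.

How high does it stand? The calculation has a barrier in electronic energy above the complex of the two partners at B3LYP-D3(BJ)/def2-SVP in the gas phase that comes to 14.8 kcal/mol. Next to that goes a barrier in electronic energy above the complex of the two partners at ωB97M-V/def2-TZVP//B3LYP-D3(BJ)/def2-SVP in the gas phase that comes to 18.2 kcal/mol.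

Do N5-C2 and N1-C6 change together, or one after the other? Along the path N1-C6 and N5-C2 change together. At the transition state, N1-C6 and N5-C2 are about equally far along. The path runs in one stage.

Then N5-C2 and N1-C6 again, on the other side of the transition state. 97% into the stretch of the path in which the bonds change, the electronic energy at B3LYP-D3(BJ)/def2-SVP in the gas phase stands at 29.1 kcal/mol below the complex of the two partners; N5-C2 is 1.54 Å long (bond order 0.97), N1-C6 is 1.59 Å long (0.96).

The point at 97% of that stretch is not the path's end: its energy stands 28.3 kcal/mol above the minimum at the product end of the path. The step as a whole carries a -57.4 kcal/mol reaction energy in electronic energy between the minima at the two ends of the path at B3LYP-D3(BJ)/def2-SVP in the gas phase.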